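A: I keep seeing several numbers for the barrier of this step, so which one is "the barrier"?

B: Start with the bonds in `N#C[C:2]1=[CH:8][CH:9]=[CH:3]C1.CN(C)C(=O)[C:5]#[CH:7]>>CN(C)C(=O)[C:5]1=[CH:7][C@H:3]2C[C@:2]1(C#N)[CH:8]=[CH:9]2`. C2-C5 and C3-C7 are the two new bonds. C2 carries the cyano group and C5 the dimethylamide group, while C3 and C7 each carry one hydrogen. In the five-membered ring, C2-C8 drops to a single bond, C9-C3 drops to a single bond and C8-C9 rises to a double bond. C5-C7, the triple bond of the alkyne, ends as a double bond in the product. At the transition state, the reacting atoms form a ring of six atoms.

As drawn, from left to right, this step is a Diels-Alder reaction with an alkyne as the dienophile.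

Turning an acyl group about its bond to the alkyne carbon can give more than one saddle point, and only one of them is given here, so its barrier is not shown to be the lowest; a check of eight reactions of amide, aldehyde, trifluoromethyl ketone and diester alkynes (b3lyp-d3bj with def2-svp, up to five starts each) found two to four, the two lowest about the same in height on six, close on two.

Now take one saddle point of this step. How high does it stand above the two starting molecules? What happens to that height when the kind of energy changes, when the level changes, and when the medium changes? Each of those is a separate question, and each has its own answer in the calculation.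

To keep the answers apart, one convention comes first: unless the sentence names something else, read every energy as electronic energy at ωB97M-V/def2-TZVP on geometries from B3LYP-D3(BJ)/def2-SVP in the gas phase and every barrier as measured from the separated molecules. On that footing the saddle point has a barrier of 17.4 kcal/mol at ωB97M-V/def2-TZVP//B3LYP-D3(BJ)/def2-SVP in the gas phase, in electronic energy, above the separated molecules. That bare value is where the kinds of energy begin. Vibrations come in next, and the calculation then has a barrier of 18.7 kcal/mol at ωB97M-V/def2-TZVP//B3LYP-D3(BJ)/def2-SVP in the gas phase, in electronic energy with zero-point energy, above the separated molecules. The thermal step beyond it gives a barrier of 18.2 kcal/mol at ωB97M-V/def2-TZVP//B3LYP-D3(BJ)/def2-SVP in the gas phase, in enthalpy, above the separated molecules.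

The free energy of activation is the difference in Gibbs free energy between the saddle point and the starting molecules, at a chosen temperature and standard state. For this step, the calculation arrives at a barrier of 31.9 kcal/mol at ωB97M-V/def2-TZVP//B3LYP-D3(BJ)/def2-SVP in the gas phase, in free energy (harmonic, 1 atm), above the separated molecules. The low modes can be handled in a different way, which brings a barrier of 32.6 kcal/mol at ωB97M-V/def2-TZVP//B3LYP-D3(BJ)/def2-SVP in the gas phase, in free energy (low modes after Grimme, 1 atm), above the separated molecules. The standard state is the final choice of this kind, and the other one gives a barrier of 30.0 kcal/mol at ωB97M-V/def2-TZVP//B3LYP-D3(BJ)/def2-SVP in the gas phase, in free energy (harmonic, 1 M), above the separated molecules and a barrier of 30.7 kcal/mol at ωB97M-V/def2-TZVP//B3LYP-D3(BJ)/def2-SVP in the gas phase, in free energy (low modes after Grimme, 1 M), above the separated molecules.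

Next, hold the geometries and change the level. One set of structures, the saddle point and the minima on both sides as optimised at B3LYP-D3(BJ)/def2-SVP, gives a barrier in electronic energy above the separated molecules in the gas phase of 10.6 kcal/mol at B3LYP-D3(BJ)/def2-SVP, 9.5 kcal/mol at B3LYP-D3(BJ)/6-31G(d), 8.4 kcal/mol at PBE0-D3(BJ)/def2-SVP, 15.2 kcal/mol at ωB97X-D/def2-SVP and 17.4 kcal/mol at ωB97M-V/def2-TZVP. Taken one at a time, with B3LYP-D3(BJ)/def2-SVP as the reference, B3LYP-D3(BJ)/6-31G(d)//B3LYP-D3(BJ)/def2-SVP gives a barrier, counted from the separated molecules, that is 1.1 kcal/mol lower, in electronic energy in the gas phase. Then, with B3LYP-D3(BJ)/def2-SVP as the reference, PBE0-D3(BJ)/def2-SVP//B3LYP-D3(BJ)/def2-SVP gives a barrier, counted from the separated molecules, that is 2.2 kcal/mol lower, in electronic energy in the gas phase. Likewise, with B3LYP-D3(BJ)/def2-SVP as the reference, ωB97X-D/def2-SVP//B3LYP-D3(BJ)/def2-SVP gives a barrier, counted from the separated molecules, that is 4.6 kcal/mol higher, in electronic energy in the gas phase.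

Last comes the medium. At B3LYP-D3(BJ)/def2-SVP, in electronic energy, a conductor-like polarizable continuum model of toluene in place of the gas phase raises the barrier, counted from the separated molecules, by 1.1 kcal/mol, and at B3LYP-D3(BJ)/def2-SVP, in electronic energy, the SMD (solvation model based on density) continuum model of toluene in place of the gas phase raises the barrier, counted from the separated molecules, by 1.7 kcal/mol. For the other solvent, at B3LYP-D3(BJ)/def2-SVP, in electronic energy, a conductor-like polarizable continuum model of acetonitrile in place of the gas phase raises the barrier, counted from the separated molecules, by 1.8 kcal/mol, and at B3LYP-D3(BJ)/def2-SVP, in electronic energy, the SMD (solvation model based on density) continuum model of acetonitrile in place of the gas phase raises the barrier, counted from the separated molecules, by 1.9 kcal/mol.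

Where does all this lead? The step ends in `CN(C)C(=O)[C:5]1=[CH:7][C@@H:3]2[CH:9]=[CH:8][C@@:2]1(C#N)C2`, where the old ring methylene bridges C2 and C3. The step has a -20.1 kcal/mol reaction energy at B3LYP-D3(BJ)/def2-SVP in the gas phase, in electronic energy, between the minima at the two ends of the path. It also has a -25.3 kcal/mol reaction energy at ωB97M-V/def2-TZVP//B3LYP-D3(BJ)/def2-SVP in the gas phase, in electronic energy, between the minima at the two ends of the path.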